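`C=[CH:3][N:9]1[C:5](=C)[NH:2]1`

Bonds to settle: N2-C3 forms and N9-C3 breaks, in `C=[CH:3][N:9]1[C:5](=C)[NH:2]1>>C=[CH:3][N@H+:2]1[C:5](=C)[N-:9]1`. A carbon-nitrogen bond forms and a carbon-nitrogen bond breaks: this step and the other members of its class, steps that start from one molecule, taken from two public data sets and computed anew, share this pattern of bonds. In the steps of one class the same bonds change and the same ones share an atom; the members have at most 9 non-hydrogen atoms.

The reactant `C=[CH:3][N:9]1[NH:2][C:5]1=C` is built on a ring of three atoms, N9, N2 and C5, each bonded to the other two. C5 is a ring carbon with an exocyclic methylene on it, joined by a carbon-carbon double bond. N2 bears one hydrogen and has no other partner outside the ring. N9 bears the vinyl group through C3, the inner carbon of that group, which carries one hydrogen and a double bond to a terminal methylene. Neither nitrogen has a formal charge as drawn. The two nitrogens are direct neighbours in the ring, and C3 is the one atom that changes its nitrogen partner. In the product `C=[CH:3][N@@H+:2]1[N-:9][C:5]1=C`, N2 bears the vinyl group beside its hydrogen and carries a formal positive charge, and N9, left with its two ring bonds, carries a formal negative charge. N2 has four different partners and is drawn as a stereocentre.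

The two barriers told here count from the minimum at the reactant end of the path; in this class one molecule passes through the saddle point; all at B3LYP-D3(BJ)/def2-SVP, geometries and harmonic frequencies too, as an ideal gas at 298.15 K and 1 atm. The Gibbs free energy of activation is the electronic barrier plus the changes in zero-point energy and thermal enthalpy, plus the entropy term, which is minus the temperature times the change in entropy. In electronic energy the barrier is 66.8 kcal/mol, in free energy 64.6 kcal/mol: this step's correction comes to -2.2 kcal/mol. Among 49 steps of this class the correction runs from -3.2 kcal/mol to -1.0 kcal/mol in four cases of five, with -1.8 kcal/mol as its median; the step told here lies inside that range. The rule to carry over: electronic barrier less 1.8 kcal/mol gives the barrier in free energy, within 1.4 kcal/mol for at least four in five counted steps. Tried on this step: 66.8 kcal/mol with 1.8 kcal/mol taken off comes to 65.0 kcal/mol; the calculation gives 64.6 kcal/mol: 0.4 kcal/mol off, inside the margin.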